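In `CCO[C:9](=[O:3])[CH2:8][Si:5](C)(C)C` the trimethylsilyl group sits on the methylene carbon C8, which is bonded to the carbonyl carbon C9 of an ethyl ester. C9 carries the carbonyl oxygen O3 and the ethoxy oxygen. The product `CCO[C:9]([O:3][Si:5](C)(C)C)=[CH2:8]` has the same silyl group on O3, and C8 has become a terminal methylene. Read from the drawn structures, the step is a migration of silicon from carbon to oxygen within one molecule: Si5-O3 forms and Si5-C8 breaks, while C8-C9 rises to a double bond and C9-O3 drops to a single bond. No second molecule takes part, and the ethoxy group and the three methyl groups on silicon stay where they are.

The saddle point and the minima on both sides were optimised at B3LYP-D3(BJ)/def2-SVP in the gas phase; every other level discussed is a single point on those structures. Two questions are open. How high is the barrier for this migration, and how much does the number depend on the level that is named with it?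

A convention is needed before any energy is quoted: unless something else is named, an energy here is an electronic energy at B3LYP-D3(BJ)/def2-SVP in the gas phase, and a barrier is counted from the reactant at its lowest located minimum. For the silyl shift, the barrier in electronic energy above the reactant at its lowest located minimum in the gas phase, always with the saddle point and the minima on both sides as optimised at B3LYP-D3(BJ)/def2-SVP, comes to 40.0 kcal/mol at B3LYP-D3(BJ)/def2-SVP, 38.4 kcal/mol at B3LYP-D3(BJ)/def2-TZVP, 39.9 kcal/mol at M06-2X/6-311+G(d,p), 36.8 kcal/mol at M06-2X/def2-TZVP and 42.5 kcal/mol at ωB97X-D/6-311+G(d,p).

The reaction energies deserve separate mention. The geometry's own level yields a 4.8 kcal/mol reaction energy in electronic energy between the separate, relaxed molecules of the two sides at B3LYP-D3(BJ)/def2-SVP in the gas phase. The single point with the same functional name returns a 2.8 kcal/mol reaction energy in electronic energy between the separate, relaxed molecules of the two sides at B3LYP-D3(BJ)/def2-TZVP//B3LYP-D3(BJ)/def2-SVP in the gas phase. Next come a 4.4 kcal/mol reaction energy in electronic energy between the separate, relaxed molecules of the two sides at M06-2X/6-311+G(d,p)//B3LYP-D3(BJ)/def2-SVP in the gas phase and a 0.3 kcal/mol reaction energy in electronic energy between the separate, relaxed molecules of the two sides at M06-2X/def2-TZVP//B3LYP-D3(BJ)/def2-SVP in the gas phase. The remaining level has an 8.6 kcal/mol reaction energy in electronic energy between the separate, relaxed molecules of the two sides at ωB97X-D/6-311+G(d,p)//B3LYP-D3(BJ)/def2-SVP in the gas phase.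

What remains is each barrier's shift against the geometry's own level, in the same order of levels. In electronic energy in the gas phase, the change from B3LYP-D3(BJ)/def2-SVP to B3LYP-D3(BJ)/def2-TZVP//B3LYP-D3(BJ)/def2-SVP lowers the barrier, counted from the reactant at its lowest located minimum, by 1.5 kcal/mol. In electronic energy in the gas phase, the change from B3LYP-D3(BJ)/def2-SVP to M06-2X/6-311+G(d,p)//B3LYP-D3(BJ)/def2-SVP moves the barrier, counted from the reactant at its lowest located minimum, by 0.1 kcal/mol, which counts as about the same. In electronic energy in the gas phase, the change from B3LYP-D3(BJ)/def2-SVP to M06-2X/def2-TZVP//B3LYP-D3(BJ)/def2-SVP lowers the barrier, counted from the reactant at its lowest located minimum, by 3.2 kcal/mol. For this one saddle point the comparison closes with the range-separated level: in electronic energy in the gas phase, the change from B3LYP-D3(BJ)/def2-SVP to ωB97X-D/6-311+G(d,p)//B3LYP-D3(BJ)/def2-SVP raises the barrier, counted from the reactant at its lowest located minimum, by 2.5 kcal/mol.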